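`CC(=O)OC[C:8]1=[CH:4][C@@H:7]([B:5]2OCCO2)[CH:9]=[CH:3]1`

I look at the drawing first. The carbon ring has five members and two double bonds. The boron group is a five-membered ring of boron, two oxygens and two carbons. C7 is the one saturated ring carbon, and it carries a hydrogen and that boron, B5. C7 has two ring neighbours, C4 and C9. C9 is double-bonded to C3, and C4 is double-bonded to C8. C8 carries the acetoxymethyl group. C8 sits one atom removed from C7 through C4, and one atom removed from C9 through C3.

I write the step down: `CC(=O)OC[C:8]1=[CH:4][C@@H:7]([B:5]2OCCO2)[CH:9]=[CH:3]1>>CC(=O)OC[C:8]1=[CH:3][C@H:9]([B:5]2OCCO2)[CH:7]=[CH:4]1`.

The step drawn here, read from left to right, is a [1,5]-sigmatropic shift of a boryl group around a cyclopentadiene ring.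

The two sides of this step are mirror images of one molecule, which a drawing without stereo marks does not show: the step is degenerate.

Now I read the bonds. B5-C9 forms and B5-C7 breaks. C7-C4 rises to a double bond and C3-C8 rises to a double bond. C9-C3 drops to a single bond and C8-C4 drops to a single bond.

What would someone expect from the structures alone? The forecaster pictured boron passing over the edge from C7 to C9. The forecaster reasoned that the empty orbital on boron would take up density from the ring pi system during the migration. It reasoned that the two oxygen neighbours would donate lone pair density into that orbital and weaken this contact. The forecaster expected a markedly slower shift than for a bare dialkyl borane. A carbon or hydrogen shift should still cost more. The forecaster judged the ester side chain to be remote. That chain should add only a mild inductive cost. The forecaster argued that reactant and product were constitutionally identical. It thought they would differ only in small details of the side chain. The forecaster concluded that the two ends should lie level in energy.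

Now I need numbers. The level is ωB97M-V/def2-TZVP//B3LYP-D3(BJ)/def2-SVP in the gas phase, the energies are given in electronic energy and a barrier is counted from the reactant at its lowest located minimum, unless something else is named.

I go to the saddle point. The climb comes out as a 12.3 kcal/mol barrier above the reactant at its lowest located minimum, in electronic energy at ωB97M-V/def2-TZVP//B3LYP-D3(BJ)/def2-SVP in the gas phase.

The blind forecast of 16.0 kcal/mol for the barrier in electronic energy above the reactant at its lowest located minimum at ωB97M-V/def2-TZVP//B3LYP-D3(BJ)/def2-SVP in the gas phase was 3.7 kcal/mol too high.

I keep the geometries and swap the method.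

With the saddle point and the minima on both sides kept as optimised at B3LYP-D3(BJ)/def2-SVP, the barrier in electronic energy above the reactant at its lowest located minimum in the gas phase comes to 13.0 kcal/mol at B3LYP-D3(BJ)/def2-SVP, 13.5 kcal/mol at B3LYP-D3(BJ)/6-31G(d), 10.7 kcal/mol at M06-2X/6-31G(d), 9.8 kcal/mol at PBE0-D3(BJ)/def2-SVP and 12.3 kcal/mol at ωB97M-V/def2-TZVP.

Now I set each method beside the one that made the geometries.

In electronic energy in the gas phase, the change from B3LYP-D3(BJ)/def2-SVP to B3LYP-D3(BJ)/6-31G(d)//B3LYP-D3(BJ)/def2-SVP moves the barrier, counted from the reactant at its lowest located minimum, by 0.5 kcal/mol: the two values count as about the same.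

Next, in electronic energy in the gas phase, the change from B3LYP-D3(BJ)/def2-SVP to M06-2X/6-31G(d)//B3LYP-D3(BJ)/def2-SVP lowers the barrier, counted from the reactant at its lowest located minimum, by 2.3 kcal/mol.

Then, in electronic energy in the gas phase, the change from B3LYP-D3(BJ)/def2-SVP to PBE0-D3(BJ)/def2-SVP//B3LYP-D3(BJ)/def2-SVP lowers the barrier, counted from the reactant at its lowest located minimum, by 3.2 kcal/mol.

I put a continuum around the molecule.

The barrier, counted from the reactant at its lowest located minimum, moves by 0.6 kcal/mol on the way from the gas phase into a conductor-like polarizable continuum model of acetonitrile, at B3LYP-D3(BJ)/def2-SVP, in electronic energy: the two values count as about the same, and the barrier, counted from the reactant at its lowest located minimum, moves by 0.4 kcal/mol on the way from the gas phase into the SMD (solvation model based on density) continuum model of acetonitrile, at B3LYP-D3(BJ)/def2-SVP, in electronic energy: the two values count as about the same.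

I change the solvent.

The barrier, counted from the reactant at its lowest located minimum, moves by 0.3 kcal/mol on the way from the gas phase into a conductor-like polarizable continuum model of toluene, at B3LYP-D3(BJ)/def2-SVP, in electronic energy: the two values count as about the same, and the barrier, counted from the reactant at its lowest located minimum, moves by 0.3 kcal/mol on the way from the gas phase into the SMD (solvation model based on density) continuum model of toluene, at B3LYP-D3(BJ)/def2-SVP, in electronic energy: the two values count as about the same.

Where does the step lead?

The path has a reaction energy that comes to -0.5 kcal/mol between the minima at the two ends of the path, in electronic energy at ωB97M-V/def2-TZVP//B3LYP-D3(BJ)/def2-SVP in the gas phase.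

The step shows a reaction energy that comes to -0.6 kcal/mol between the minima at the two ends of the path, in electronic energy at B3LYP-D3(BJ)/def2-SVP in the gas phase.

The calculation holds a reaction energy that comes to 0.0 kcal/mol between the reactant and the product, each at its lowest located minimum, in electronic energy at ωB97M-V/def2-TZVP//B3LYP-D3(BJ)/def2-SVP in the gas phase.

The blind forecast of 0.0 kcal/mol for the reaction energy in electronic energy between the reactant and the product, each at its lowest located minimum at ωB97M-V/def2-TZVP//B3LYP-D3(BJ)/def2-SVP in the gas phase was exactly right, which counts as a hit.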